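`C=C[C:9]#[N+:7][O-:3].C/[N:5]=[CH:6]/CCC#N`

The one spot that changes in this series is the group on C9, and five groups are tried there: vinyl, chloro, bromo, methyl and trifluoromethyl. The partner stays the same every time: `C/[N:5]=[CH:6]/CCC#N`, a carbon-nitrogen double bond with a methyl group on the nitrogen N5 and a cyanoethyl chain on the carbon C6. Drawn out for the vinyl member, the reaction is `C=C[C:9]#[N+:7][O-:3].C/[N:5]=[CH:6]/CCC#N>>C=C[C:9]1=[N:7][O:3][C@H:6](CCC#N)[N:5]1C`. The other four three-atom reagents are `[O-][N+]#CCl`, `[O-][N+]#CBr`, `CC#[N+][O-]` and `[O-][N+]#CC(F)(F)F`.

Whichever reagent goes in the flask, the drawing does the same thing. Two new bonds form: C9-N5 joins the carbon end of the reagent to the nitrogen of the partner, and O3-C6 joins the oxygen end to the carbon of the partner. C9-N7 goes from triple to double as drawn, and N5-C6 drops to a single bond. The formal charges on N7 and O3 are gone in the product, which for the chloro member is `C[N:5]1[C:9](Cl)=[N:7][O:3][C@@H:6]1CCC#N`. That product holds a five-membered ring of C9, N7, O3, C6 and N5. The cyano group at the end of the chain stays untouched in every drawing. At the transition state the reacting atoms form a ring of five atoms in each member.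

What differs, then, sits directly on an atom that takes a new bond. O3, the other reacting end of the reagent, lies two bonds away from that group, across N7. The groups sort by the atom they put on C9. Chloro and bromo put a halogen atom straight on it. Methyl and trifluoromethyl put a saturated carbon there, and vinyl puts on the carbon of a carbon-carbon double bond.

That leaves plain questions for anyone choosing a reagent. How high is the climb for each group? What else changes from member to member along with it?

Here the level is ωB97M-V/def2-TZVP//B3LYP-D3(BJ)/def2-SVP in the gas phase, energies are told in electronic energy and a barrier is measured from the separated molecules, save where something else is named. Start with vinyl against chloro: the barrier in electronic energy above the separated molecules at ωB97M-V/def2-TZVP//B3LYP-D3(BJ)/def2-SVP in the gas phase for the vinyl member, 8.4 kcal/mol, is higher than that for the chloro member, 6.9 kcal/mol. For the bromo group the calculation has a barrier for the bromo member of 8.5 kcal/mol in electronic energy above the separated molecules at ωB97M-V/def2-TZVP//B3LYP-D3(BJ)/def2-SVP in the gas phase. Methyl and trifluoromethyl, the pair with a saturated carbon on C9, stand side by side here: the barrier in electronic energy above the separated molecules at ωB97M-V/def2-TZVP//B3LYP-D3(BJ)/def2-SVP in the gas phase for the trifluoromethyl member, 7.4 kcal/mol, is lower than that for the methyl member, 10.4 kcal/mol. The whole set has a range of 3.5 kcal/mol between the lowest and the highest value of the barrier in electronic energy above the separated molecules at ωB97M-V/def2-TZVP//B3LYP-D3(BJ)/def2-SVP in the gas phase in the series.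

Next comes the step from start to finish: in rising order of the reaction energy in electronic energy between the separate, relaxed molecules of the two sides at ωB97M-V/def2-TZVP//B3LYP-D3(BJ)/def2-SVP in the gas phase: the chloro member, -57.2 kcal/mol; the bromo member, -54.0 kcal/mol; the trifluoromethyl member, -51.6 kcal/mol; the methyl member, -47.1 kcal/mol; the vinyl member, -45.3 kcal/mol. Does the reaction energy go along with the barrier here?

Among the five members, in five of the seven pairs that differ in both, the lower barrier in electronic energy above the separated molecules at ωB97M-V/def2-TZVP//B3LYP-D3(BJ)/def2-SVP in the gas phase goes with the lower reaction energy between the separate, relaxed molecules of the two sides, in the other two with the higher: the two do not go one way together.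

Now the transition states themselves. The charges are IAO charges and the bond orders are of Wiberg's kind, in the IAO basis, at B3LYP-D3(BJ)/def2-SVP. The transition state is early in all five members. C9 carries the group that changes, and its charge comes next: in rising order of the charge on C9 at the transition state: the bromo member, -0.09 e; the chloro member, -0.03 e, and the trifluoromethyl member, -0.03 e, about the same; the vinyl member, 0.08 e, and the methyl member, 0.09 e, about the same. Does the charge on C9 go along with the barrier here?

Among the five members, in four of the six pairs that differ in both, the lower barrier in electronic energy above the separated molecules at ωB97M-V/def2-TZVP//B3LYP-D3(BJ)/def2-SVP in the gas phase goes with the more negative charge on C9 at the transition state, in the other two with the more positive: the two do not go one way together; in one further pair the barrier differs though that charge does not.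

On the nitrogen of the partner, in rising order of the charge on N5 at the transition state: the methyl member, -0.23 e, and the vinyl member, -0.22 e, and the bromo member, -0.21 e, and the chloro member, -0.21 e, about the same; the trifluoromethyl member, -0.14 e.

Which of the two new bonds has come further in the trifluoromethyl member? C9-N5 is further along than O3-C6 at the transition state of the trifluoromethyl member, with C9-N5 measuring 1.92 Å at the transition state of the trifluoromethyl member. Turning to O3-C6 across all five members, in rising order of the length of O3-C6 at the transition state: the methyl member, 2.47 Å; the vinyl member, 2.54 Å; the bromo member, 2.63 Å; the chloro member, 2.67 Å; the trifluoromethyl member, 3.28 Å. Does this distance go along with the barrier?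

Among the five members, in every pair that differs in both, the lower barrier in electronic energy above the separated molecules at ωB97M-V/def2-TZVP//B3LYP-D3(BJ)/def2-SVP in the gas phase goes with the longer O3-C6 distance at the transition state.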